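What has to be known before anything can be said? The structures, and nothing else: `CC(C)(C)O[C@@:1](Oc1ccccc1)([N@@H+:5]1CC[C@@H]2CCC[C@H]1[C@@H]2C(=O)O)[O-:9].[nH:3]1cccc[c:10]1=[O:2]>>C1[C@@H]2[C@@H](C(O)=O)[C@H](CC1)[N:5]([C@:1]([OH:9])(Oc1ccccc1)OC(C)(C)C)CC2.c1c[n:3][c:10]([OH:2])cc1`.

The forecaster thought of the charges and reasoned that the charge-separated reactant would be poorly stabilized in the gas phase. It reasoned that the alkoxide would be a strong base, even with the electron-withdrawing oxygens on C1. It judged the ammonium unusually acidic, with N5 on a carbon bearing three oxygens. Neutralizing the two charges should release a great deal of energy, even after the small cost of converting the pyridone to its hydroxy tautomer. The forecaster concluded that the transition state would be early. Little heavy-atom motion should be needed, and the forecaster judged the barrier from that.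

The forecaster reasoned that the pull of the alkoxide on H3 would be the strongest force. N3-H3 should be clearly stretched at the saddle point and should stop short of a full handover. The forecaster expected the H5 transfer to be behind the H3 transfer, so H5-O2 should be long at the transition state, with H5 only partly shifted toward O2.

What does the drawing itself fix? Two bonds form, O9-H3 and H5-O2, and two break, N5-H5 and N3-H3. In the substrate O9 carries a formal negative charge and N5 a formal positive one. In the pyridone H3 is bonded to N3, and O2 is joined to C10, the ring carbon next to N3.

The step is a proton relay via 2-pyridone which converts a zwitterionic tetrahedral adduct into the neutral form.

How high is the step? The neural network potential OrbMol v2 gave coordinates and energies. One convention applies: the scale is gas-phase electronic energy, from the starting minimum; at the reactant end the molecules form one complex.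

What is the energy balance of the step? It comes with a reaction energy that comes to 2.2 kcal/mol from the first minimum to the last, with the products still together as one complex. At this level and between these minima, the forecast of a large release of energy did not hold. And the barrier itself? The computation shows a 7.6 kcal/mol barrier. The blind forecast of 2.5 kcal/mol for the barrier came out 5.1 kcal/mol too low. The start is one located arrangement of the partners, in one conformer, which need not be the lowest.

How far has each bond changed at the transition state? GFN2-xTB gave the Wiberg bond orders. At the two oxygens the computed structure shows O9-H3 with a bond order of 0.66 in the transition state and H5-O2 with a bond order of 0.33. At the two nitrogens it has N5-H5 with a bond order of 0.55 and N3-H3 with a bond order of 0.20. Two carbon-oxygen bonds belong here too, with C1-O9 with a bond order of 1.08 and O2-C10 with a bond order of 1.31.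

What distances stand behind those orders? For the bond forming at O9 the computed geometry has O9-H3 measuring 1.05 Å in the transition structure and an O9-H3 distance of 1.00 Å at the product end of the path. For the bond breaking at N5 it has an N5-H5 length of 1.04 Å at the start of the path and an N5-H5 distance of 1.19 Å at the saddle.

What about the bond breaking at N3? The computed structures have N3-H3 of length 1.04 Å at the start of the path and an N3-H3 distance of 1.53 Å in the transition structure. The forecast of 1.20 Å for N3-H3 lay 0.33 Å too short. N3-H3 in the transition state, 1.53 Å, is longer than N5-H5, 1.19 Å.

That leaves H5-O2. Here the computed structures give H5-O2 measuring 0.99 Å at the product end and an H5-O2 distance of 1.32 Å in the transition state. The guess of 1.40 Å for H5-O2 turned out 0.08 Å too long. With both protons further along than guessed, the transition state lies later than forecast. The potential stands in for ωB97M-V in def2-TZVPD. One shift fitted to DFT on like steps lowered the energy of the saddle point by three tenths of a kcal/mol. Electronic energies include no zero-point energy, and a hydrogen moves in this step.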